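`CC(=O)N(C)c1ccc([CH2:7][c:9]2[n:5][o:4][c:8](=O)[o:1]2)cc1`

A methylene group, C7, sits on C9 of a five-membered ring and links that ring to a benzene ring. The ring atoms run C9, N5, O4, C8, O1 and back to C9. C8 carries a carbonyl oxygen outside the ring, in addition to its ring neighbours O4 and O1. Para to C7, the benzene ring carries an amide nitrogen that bears a methyl group and an acetyl group. The reaction as drawn is `CC(=O)N(C)c1ccc([CH2:7][c:9]2[n:5][o:4][c:8](=O)[o:1]2)cc1>>CC(=O)N(C)c1ccc([CH2:7][N:5]=[C:9]=[O:1])cc1.O=[C:8]=[O:4]`. The step drawn here, read from left to right, is a loss of carbon dioxide from a dioxazolone to an isocyanate (the Lossen type).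

Three bonds of the reactant `CC(=O)N(C)c1ccc([CH2:7][c:9]2[n:5][o:4][c:8](=O)[o:1]2)cc1` break. C7-C9 breaks, so the methylene carbon parts from the ring carbon that held it. N5-O4 breaks, and C8-O1 breaks as well. These are two of the five ring bonds, so the ring comes apart into two fragments: one holds N5, C9 and O1, the other holds O4, C8 and the carbonyl oxygen. One new bond joins the atoms of the first fragment to the methylene carbon: C7-N5 forms. O1-C9 rises to a double bond, and O4-C8 rises to a double bond. The new isocyanate group of `CC(=O)N(C)c1ccc([CH2:7][N:5]=[C:9]=[O:1])cc1` has C7 on N5, and C9 stands between N5 and O1 with a double bond to each. In `O=[C:8]=[O:4]`, C8 bears a double bond to each of its two oxygens. The benzene ring, the amide group and the two hydrogens on C7 stand in the product as they stand in the reactant, and C7 remains bonded to the benzene ring.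

Electronic energies in the gas phase, barriers from the reactant at its lowest located minimum; both levels on geometries from B3LYP-D3(BJ)/def2-SVP. This step's barrier is 37.1 kcal/mol at B3LYP-D3(BJ)/def2-SVP and 33.8 kcal/mol at B3LYP-D3(BJ)/def2-TZVP: it moves by -3.3 kcal/mol. Among the 132 steps of its class computed alike the median move is -3.9 kcal/mol; between -4.5 kcal/mol and -3.1 kcal/mol lie eight of ten: this step lies inside that span. In eight of ten or more of these steps the class's median, added to the barrier at B3LYP-D3(BJ)/def2-SVP, gave the barrier at B3LYP-D3(BJ)/def2-TZVP to within 0.8 kcal/mol: on a next step of the class computed alike allow for that much. This step's own sum, 33.2 kcal/mol, misses its barrier at B3LYP-D3(BJ)/def2-TZVP by 0.6 kcal/mol: within the allowance. This step's barrier is better taken from ωB97M-V/def2-TZVP, which on the same geometries gives 41.8 kcal/mol.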